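Question: in the step `C[C:9]1=[CH:4][CH:13]=[C:5](c2ccncc2)[CH2:3][CH2:8]1.[CH:6]#[CH:7]>>C[c:9]1[cH:4][cH:13][c:5](-c2ccncc2)[cH:3][cH:8]1.[CH2:6]=[CH2:7]`, where partner A is `C[C:9]1=[CH:4][CH:13]=[C:5](c2ccncc2)[CH2:3][CH2:8]1`, which bears C8, C3, C4, C5, H8, C9, H3 and C13, and partner B is `[CH:6]#[CH:7]`, which bears C6 and C7, which bonds change, how far has each come at the transition state, and how high is the barrier?

Answer: the frontier orbitals open the analysis. Partner A has the HOMO of partner A at -5.7 eV at B3LYP-D3(BJ)/def2-SVP and the LUMO of partner A at -1.7 eV at B3LYP-D3(BJ)/def2-SVP. Partner B has the HOMO of partner B at -8.0 eV at B3LYP-D3(BJ)/def2-SVP and the LUMO of partner B at 1.0 eV at B3LYP-D3(BJ)/def2-SVP. Which pairing of a filled with an empty orbital has the narrower gap? The gap from the HOMO of partner A to the LUMO of partner B at B3LYP-D3(BJ)/def2-SVP, 6.7 eV, is larger than the gap from the HOMO of partner B to the LUMO of partner A at B3LYP-D3(BJ)/def2-SVP, 6.3 eV.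

The step drawn here, read from left to right, is a transfer of two hydrogens from a cyclohexadiene to an alkyne, drawn as one step.

The structures show what has to happen. Partner A is a six-membered ring with a methyl group on C9 and a pyridine ring on C5. C8 and C3 are its two neighbouring saturated ring carbons: C8 is joined to C9, and C3 is joined to C5. H8 sits on C8 and H3 sits on C3. Two bonds break, H3-C3 and C8-H8. Two bonds form, H3-C6 and H8-C7. The ring of partner A leaves as a benzene ring, and C6-C7 is drawn triple on the left and double on the right.

Do these four changes belong to one motion? The path runs in one stage, through a saddle point with a single imaginary frequency of 1261i cm-1. How long are the four bonds there? The optimised structure has 1.51 Å for H3-C6 and 1.51 Å for H8-C7 and 1.25 Å for H3-C3 and 1.26 Å for C8-H8 at the transition state. Along the path C8-H8 and H3-C3 change together, and along the path H8-C7 and H3-C6 change together.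

How far has each bond come? Here, by bond order is meant the Wiberg bond order in the IAO basis, by charge the IAO charge, at B3LYP-D3(BJ)/def2-SVP. The bond order of H3-C6 at the transition state, 0.32, and that of H8-C7, 0.32, are about the same. The bond order of H3-C3 at the transition state, 0.61, and that of C8-H8, 0.60, are about the same. Partner B carries C6-C7 with a bond order of 2.48 at the transition state, and the ring of partner A carries C3-C8 with a bond order of 1.12.

Where does this point lie between reactant and product? The four forming and breaking bonds have made 34% of their change in bond order on average, and H3-C6, H8-C7, H3-C3 and C8-H8 are about equally far along at the transition state. The transition state is early.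

Which partner gives up electrons on the way to this point? Partner A has given up 0.11 e of charge at the transition state, and partner B has taken up 0.11 e of charge at the transition state.

How high is the barrier, and where does the step end? What follows is electronic energy at ωB97M-V/def2-TZVP on geometries from B3LYP-D3(BJ)/def2-SVP in the gas phase, with each barrier counted from the complex of the two partners, wherever nothing else is named. The calculation puts the climb at a barrier of 36.0 kcal/mol at ωB97M-V/def2-TZVP//B3LYP-D3(BJ)/def2-SVP in the gas phase, in electronic energy, above the complex of the two partners. The step ends with a reaction energy of -48.4 kcal/mol at ωB97M-V/def2-TZVP//B3LYP-D3(BJ)/def2-SVP in the gas phase, in electronic energy, between the minima at the two ends of the path.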